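I start with what both paths share. The same two molecules go in: the dipole `FC(F)(F)[C:4]#[N+:9][S-:2]` and the aldehyde `C[CH:5]=[O:7]`. In the dipole, C4 carries the trifluoromethyl group and is drawn triple to N9. N9 has a formal plus charge and S2 a formal minus charge. In the aldehyde, C5 carries the methyl group and is drawn double to O7. Each way of adding joins the two ends of the dipole to the two atoms of that double bond. Each way closes a five-membered ring. C4-N9 is drawn triple in the dipole and double in either product.

Now the fork. One way is `FC(F)(F)[C:4]#[N+:9][S-:2].C[CH:5]=[O:7]>>C[C@@H:5]1[S:2][N:9]=[C:4](C(F)(F)F)[O:7]1`. I call it the carbon to dipole sulfur path. C4-O7 forms and S2-C5 forms. O7-C5 drops to a single bond. In the product `C[C@H:5]1[O:7][C:4](C(F)(F)F)=[N:9][S:2]1`, C5 is bonded to both S2 and O7, and C4 stands between O7 and N9.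

The other way is `FC(F)(F)[C:4]#[N+:9][S-:2].C[CH:5]=[O:7]>>C[C@@H:5]1[C:4](C(F)(F)F)=[N:9][S:2][O:7]1`. The carbon to dipole carbon path: this way round is one of two ways in which these two partners could add; calculation alone does not settle which way such partners take in an experiment. C4-C5 forms and S2-O7 forms. C5-O7 drops to a single bond. In the product `C[C@H:5]1[O:7][S:2][N:9]=[C:4]1C(F)(F)F`, S2 and O7 are bonded to each other, and C5 is bonded to C4.

Two questions stand open. Which pair of new bonds comes with the lower barrier? What sets the two transition states apart?

I fix my terms for the saddle points: charges are IAO charges and bond orders are Wiberg bond orders in the IAO basis, at B3LYP-D3(BJ)/def2-SVP. I take the way that joins C5 to S2. The two forming bonds have made 30% of their change in bond order on average at the transition state of the carbon to dipole sulfur path. How do the two new bonds share that change? At the transition state of the carbon to dipole sulfur path, S2-C5 and C4-O7 are about equally far along. The two atoms of the aldehyde show -0.39 e on O7 at the transition state of the carbon to dipole sulfur path and 0.21 e on C5.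

Now the way that joins C5 to C4. The two forming bonds have made 37% of their change in bond order on average at the transition state of the carbon to dipole carbon path. The two atoms of the aldehyde show -0.44 e on O7 and 0.17 e on C5.

Where do the two saddle points stand on their paths? The transition state is early in both paths.

Now the heights, and I fix the terms once: the setting, unless another is named: electronic energy, ωB97M-V/def2-TZVP//B3LYP-D3(BJ)/def2-SVP, the gas phase; a barrier is measured from the separated molecules. I set the two paths side by side: from the carbon to dipole sulfur path to the carbon to dipole carbon path the barrier in electronic energy above the separated molecules at ωB97M-V/def2-TZVP//B3LYP-D3(BJ)/def2-SVP in the gas phase goes up by 9.4 kcal/mol, from 4.0 kcal/mol to 13.4 kcal/mol. For the verdict, the carbon to dipole sulfur path is favoured over the carbon to dipole carbon path, of the paths computed. I look at the barriers once more, with the energies of the geometry optimisation itself. The barrier in electronic energy above the separated molecules at B3LYP-D3(BJ)/def2-SVP in the gas phase on the carbon to dipole sulfur path, 2.0 kcal/mol, is lower than that on the carbon to dipole carbon path, 9.8 kcal/mol.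

Next I turn to the two rings as products. The reaction energy in electronic energy between the separate, relaxed molecules of the two sides at ωB97M-V/def2-TZVP//B3LYP-D3(BJ)/def2-SVP in the gas phase on the carbon to dipole sulfur path, -48.4 kcal/mol, is lower than that on the carbon to dipole carbon path, -36.3 kcal/mol.

That leaves the second question. I put the transition states next to each other. How even is the making of the two bonds? The synchronicity at the transition state of the carbon to dipole sulfur path, 0.97, is larger than that at the transition state of the carbon to dipole carbon path, 0.84. What does S2 carry? The charge on S2 at the transition state of the carbon to dipole sulfur path, 0.00 e, is more negative than that at the transition state of the carbon to dipole carbon path, 0.29 e. And C4, the atom with the trifluoromethyl group? The charge on C4 at the transition state of the carbon to dipole carbon path, 0.01 e, is more negative than that at the transition state of the carbon to dipole sulfur path, 0.15 e.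

Does the charge on C4 at the transition state go along with the barrier here?

In this pair the lower barrier in electronic energy above the separated molecules at ωB97M-V/def2-TZVP//B3LYP-D3(BJ)/def2-SVP in the gas phase goes with the more positive charge on C4 at the transition state.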